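In the reactant `[H]/N=[C:9](\[C:8](C)=[N:6]\[H])[CH:5](C)C` two imine carbons stand side by side. C9 carries an imine nitrogen with its hydrogen, the isopropyl carbon C5, and the neighbouring carbon C8. C8 carries a methyl group and is doubly bonded to N6, which bears a hydrogen. C5 holds two methyl groups and one hydrogen. In the product `[H]/N=[C:9]1\[NH:6][C:8]1(C)[CH:5](C)C` the isopropyl group sits on C8, and C9, N6 and C8 make up a three-membered ring; the imine on C9 stands outside that ring.

Setting the two drawings side by side gives the list of changes. C5-C9 breaks. C5-C8 forms, so the isopropyl group changes its place between two neighbouring carbons. C9-N6 forms and closes the small ring. C8-N6 drops to a single bond. The four reacting atoms C5, C8, N6 and C9 form a four-membered ring at the saddle point. Three questions are open. How close is C5 to each of the two carbons at the saddle point? How close has N6 come to C9? Which of the three bonds has changed by the greatest share?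

On the distances, the calculation gives C5-C8 at 1.96 Å and C9-N6 at 2.35 Å and C5-C9 at 2.33 Å at the transition state. Distances alone give no shares of change, and a further measure is needed: by bond order is meant the Wiberg bond order in the IAO basis, by charge the IAO charge, at B3LYP-D3(BJ)/def2-SVP on the data set's geometries. For the migrating carbon the calculation gives a bond order of 0.28 for C5-C9 at the transition state and a bond order of 0.44 for C5-C8. For the ring closure: the bond order of C9-N6 at the transition state, 0.22, is smaller than that of C5-C8, 0.44. The imine bond inside the ring shows a bond order of 1.43 for C8-N6 at the transition state. Expressed as shares of each bond's own change, C5-C9 has made 72% of its change in bond order, and C5-C8 has made 45% of its change in bond order. For the bond that closes the ring, C9-N6 has made 19% of its change in bond order. Between the old and the new bond of C5, at the transition state, C5-C9 is further along than C5-C8. Between the two new bonds, at the transition state, C5-C8 is further along than C9-N6.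

Where does the saddle point stand between the two sides? On the whole, the three forming and breaking bonds have made 45% of their change in bond order on average at the transition state, and the transition state is central.

How is the charge spread over the four atoms while C5 is held by two partial bonds? The calculation gives -0.04 e on C5 at the transition state and 0.21 e on C9. The other two atoms of the ring carry -0.66 e on N6 and 0.14 e on C8.

What remains is the cost in energy, and a convention comes before it: unless something else is named, an energy here is an electronic energy at B3LYP-D3/TZVP in the gas phase, and a barrier is counted from the reactant as the data set optimised it on its own. The saddle point and the energies, at B3LYP-D3/TZVP, come from the RGD1 data set, which assigned the saddle point to this reaction with a trained classifier and reports no path followed from it at a DFT level; ours, on the data set's geometries, are the bond orders and charges, at B3LYP-D3(BJ)/def2-SVP. For the forward step the calculation gives an 82.2 kcal/mol barrier in electronic energy at B3LYP-D3/TZVP in the gas phase (above the reactant as the data set optimised it on its own). How do the open-chain reactant and the ring product compare? The calculation gives a reaction energy in electronic energy at B3LYP-D3/TZVP in the gas phase (between the molecules of the two sides, each as the data set optimised it on its own) that comes to 22.6 kcal/mol. For the way back, in which the ring opens and the isopropyl group returns to C9, the calculation gives a reverse barrier of 59.6 kcal/mol in electronic energy at B3LYP-D3/TZVP in the gas phase (above the product as the data set optimised it on its own).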